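`C[C:4](=[O:9])[O:2][C@H:1](C(F)(F)F)[CH2:7][N+](=O)[O-]`

How high is the barrier of this step, and what exactly does that one number stand for?

Begin with the groups as drawn. C1 carries the trifluoromethyl group and the ester oxygen O2, and the neighbouring C7 carries a nitro group and H7. O2 is joined to C4, which also bears the carbonyl oxygen O9 and a methyl group. The step as drawn is `C[C:4](=[O:9])[O:2][C@H:1](C(F)(F)F)[CH2:7][N+](=O)[O-]>>C[C:4]([OH:9])=[O:2].O=[N+]([O-])/[CH:7]=[CH:1]/C(F)(F)F`. As drawn, from left to right, this step is an ester pyrolysis (syn elimination of an acid from a carboxylic or carbonic ester).

In this step H7-O9 forms, while H7-C7 and C1-O2 break. C7-C1 rises to a double bond, O2-C4 rises to a double bond and C4-O9 drops to a single bond. The reacting atoms form a ring of six atoms at the transition state.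

The forecaster reasoned that H7 would be markedly acidic on a carbon bearing the nitro group, which should ease its transfer to O9. It reasoned that the trifluoromethyl group would disfavour cationic character at C1. The forecaster judged that the two effects would partly compensate, and it expected a step out of reach at room temperature. One molecule should become two. The forecaster reasoned that the new double bond would be conjugated with the nitro group. The forecaster expected the step to trade H7-C7 and C1-O2 for H7-O9 and that double bond. It concluded that the reaction energy should be slightly positive.

Now the height itself. For everything below, energies are given in electronic energy at ωB97M-V/def2-TZVP//B3LYP-D3(BJ)/def2-SVP in the gas phase and a barrier is counted from the reactant at its lowest located minimum, unless something else is named. In the calculation, this saddle point has a barrier of 43.6 kcal/mol in electronic energy above the reactant at its lowest located minimum at ωB97M-V/def2-TZVP//B3LYP-D3(BJ)/def2-SVP in the gas phase. The blind forecast of 38.0 kcal/mol for the barrier in electronic energy above the reactant at its lowest located minimum at ωB97M-V/def2-TZVP//B3LYP-D3(BJ)/def2-SVP in the gas phase was 5.6 kcal/mol too low.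

That figure belongs to one choice of method, so keep the structures and vary the level. With the saddle point and the minima on both sides kept as optimised at B3LYP-D3(BJ)/def2-SVP, the barrier in electronic energy above the reactant at its lowest located minimum in the gas phase comes to 40.1 kcal/mol at B3LYP-D3(BJ)/def2-SVP, 43.5 kcal/mol at B3LYP/6-31G(d), 39.9 kcal/mol at B3LYP-D3(BJ)/def2-TZVP, 43.6 kcal/mol at ωB97X-D/def2-SVP and 43.6 kcal/mol at ωB97M-V/def2-TZVP.

Each level can also be set against the one that produced the geometries. To begin with, in electronic energy in the gas phase, the change from B3LYP-D3(BJ)/def2-SVP to B3LYP/6-31G(d)//B3LYP-D3(BJ)/def2-SVP raises the barrier, counted from the reactant at its lowest located minimum, by 3.4 kcal/mol. Next, in electronic energy in the gas phase, the change from B3LYP-D3(BJ)/def2-SVP to B3LYP-D3(BJ)/def2-TZVP//B3LYP-D3(BJ)/def2-SVP moves the barrier, counted from the reactant at its lowest located minimum, by 0.2 kcal/mol: the two values count as about the same. Then, in electronic energy in the gas phase, the change from B3LYP-D3(BJ)/def2-SVP to ωB97X-D/def2-SVP//B3LYP-D3(BJ)/def2-SVP raises the barrier, counted from the reactant at its lowest located minimum, by 3.5 kcal/mol.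

Continuum media come last. For one solvent, at B3LYP-D3(BJ)/def2-SVP, in electronic energy, a conductor-like polarizable continuum model of acetonitrile in place of the gas phase lowers the barrier, counted from the reactant at its lowest located minimum, by 1.4 kcal/mol. With its second model, at B3LYP-D3(BJ)/def2-SVP, in electronic energy, the SMD (solvation model based on density) continuum model of acetonitrile in place of the gas phase moves the barrier, counted from the reactant at its lowest located minimum, by 0.6 kcal/mol: the two values count as about the same. For the other solvent, at B3LYP-D3(BJ)/def2-SVP, in electronic energy, a conductor-like polarizable continuum model of toluene in place of the gas phase moves the barrier, counted from the reactant at its lowest located minimum, by 0.8 kcal/mol: the two values count as about the same. With the second model there, at B3LYP-D3(BJ)/def2-SVP, in electronic energy, the SMD (solvation model based on density) continuum model of toluene in place of the gas phase moves the barrier, counted from the reactant at its lowest located minimum, by 0.3 kcal/mol: the two values count as about the same.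

That leaves the question of where the step leads. The step has a reaction energy of 9.7 kcal/mol in electronic energy between the minima at the two ends of the path at B3LYP-D3(BJ)/def2-SVP in the gas phase. It also has a reaction energy of 10.3 kcal/mol in electronic energy between the minima at the two ends of the path at ωB97M-V/def2-TZVP//B3LYP-D3(BJ)/def2-SVP in the gas phase. The calculation adds a reaction energy of 20.2 kcal/mol in electronic energy between the separate, relaxed molecules of the two sides at ωB97M-V/def2-TZVP//B3LYP-D3(BJ)/def2-SVP in the gas phase. The blind forecast of 8.0 kcal/mol for the reaction energy in electronic energy between the separate, relaxed molecules of the two sides at ωB97M-V/def2-TZVP//B3LYP-D3(BJ)/def2-SVP in the gas phase was 12.2 kcal/mol too low.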